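`C1COC(/[CH:2]=[CH:7]/[CH2:8][O:6][CH:9]=[CH2:4])O1`

The question is what happens to the barrier and the transition state of this chair rearrangement when the group on C2 is a dioxolanyl ring in one reactant and cyanomethyl in the other. The two reactants are `[CH2:4]=[CH:9][O:6][CH2:8]/[CH:7]=[CH:2]/C1OCCO1` and `[CH2:4]=[CH:9][O:6][CH2:8]/[CH:7]=[CH:2]/CC#N`. In both, the varied group sits directly on C2, an atom that gains a bond. In the dioxolanyl member, C2 carries a ring carbon bonded to two oxygens. In the cyanomethyl member, C2 carries a methylene that bears the cyano group. The reaction is the same in both: C4-C2 forms and O6-C8 breaks. C9-O6 and C8-C7 each rise to a double bond, and C4-C9 and C7-C2 each drop to a single bond. The reacting atoms form a ring of six atoms.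

The forecaster reasoned that C2 would be the electron-poor end of the allyl part, open to attack from the nucleophilic C4. It expected the acetal carbon bonded directly to C2 to pull density from that atom and, mistakenly, to delocalize the developing charge (that carbon is saturated, so it is not conjugated with C2 and acts mainly by induction). It reasoned that a group doing this should lower the barrier. The cyanomethyl group was thought to be insulated from C2 by its methylene, and it should behave much like a slightly polar alkyl group. The forecaster concluded that the dioxolanyl member would have the lower barrier, and it expected a gap of its own estimate between the two.

Barriers are counted from the reactant at its lowest located minimum; unless something else is named they are given in electronic energy, in the gas phase, at ωB97M-V/def2-TZVP//B3LYP-D3(BJ)/def2-SVP. On the ordering of the two members, the blind forecast that the 1,3-dioxolan-2-yl member would have the lower barrier holds: the barrier in electronic energy above the reactant at its lowest located minimum at ωB97M-V/def2-TZVP//B3LYP-D3(BJ)/def2-SVP in the gas phase for the cyanomethyl member, 34.5 kcal/mol, is higher than that for the 1,3-dioxolan-2-yl member, 32.9 kcal/mol. The blind forecast of 1.5 kcal/mol for the gap by which the 1,3-dioxolan-2-yl member would lie below the other, both barriers taken in electronic energy above the reactant at its lowest located minimum at ωB97M-V/def2-TZVP//B3LYP-D3(BJ)/def2-SVP in the gas phase, came out 0.1 kcal/mol too small, which counts as a hit. In the calculation, the barrier in electronic energy above the reactant at its lowest located minimum at ωB97M-V/def2-TZVP//B3LYP-D3(BJ)/def2-SVP in the gas phase of the 1,3-dioxolan-2-yl member lies 1.6 kcal/mol below that of the cyanomethyl member.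

Now the transition states. By bond order is meant the Wiberg bond order in the IAO basis, by charge the IAO charge, at B3LYP-D3(BJ)/def2-SVP. The group stands on one end of C4-C2, and the other bond to set beside it is O6-C8. At the transition state of the 1,3-dioxolan-2-yl member, O6-C8 is further along than C4-C2, and at the transition state of the cyanomethyl member, O6-C8 is further along than C4-C2. The transition state is central in both members. The two members are about the same in the mean share of their change in bond order that the two forming and breaking bonds have made, the charge on C4, the charge on O6, the charge on C8 and the synchronicity, all at the transition state.

What differs sits on the atom that bears the group: the charge on C2 at the transition state of the cyanomethyl member, -0.06 e, is more positive than that at the transition state of the 1,3-dioxolan-2-yl member, -0.09 e.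

The step ends at `C=C[C@H](CC=O)C1OCCO1` and `C=C[C@@H](CC#N)CC=O`. Between the two sides, the reaction energy in electronic energy between the separate, relaxed molecules of the two sides at ωB97M-V/def2-TZVP//B3LYP-D3(BJ)/def2-SVP in the gas phase for the cyanomethyl member, -18.1 kcal/mol, is higher than that for the 1,3-dioxolan-2-yl member, -19.9 kcal/mol. For the method that produced the geometries, the barrier in electronic energy above the reactant at its lowest located minimum at B3LYP-D3(BJ)/def2-SVP in the gas phase for the cyanomethyl member, 29.4 kcal/mol, is higher than that for the 1,3-dioxolan-2-yl member, 27.6 kcal/mol.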